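`C/N=[C:3](\C)[C:8](C)(C)[C-:4]=[NH2+:1]`

Two methyl groups sit on C8 in the reactant of `C/N=[C:3](\C)[C:8](C)(C)[C-:4]=[NH2+:1]>>C/N=[C:3](\C)[C:4]([NH2:1])=[C:8](C)C`, and C8 stands between the two other reacting carbons, C3 and C4. The bonds that change in this step: a carbon-carbon bond forms, a carbon-carbon bond breaks, a carbon-carbon single bond becomes a double bond and a carbon-nitrogen double bond becomes a single bond; the members of its class, steps that start from one molecule, drawn from a public data set and recomputed here, share this pattern. Membership goes by the changing bonds and by which of them share an atom, not by what else the molecule bears; the largest member has 9 non-hydrogen atoms. The reactant is an open chain with formal charges drawn on two neighbouring atoms: C4 has the minus charge and N1, which bears two hydrogens, has the plus charge, with a double bond between them. C4 is bound to C8 and N1 alone. C3 carries a methyl group and a double bond to a nitrogen that bears a further methyl group. This whole unit built on C3 is attached to C8 on the left of the arrow and to C4 on the right. C3-C8 breaks and the new bond C4-C3 forms. C4-N1 drops to a single bond, and C4-C8 rises to a double bond. At the saddle point C3, C4 and C8 form a ring of three atoms, and N1 lies outside it. The product is neutral: C4 now bears an amino group, C3 and a double bond to C8, and C8 bears that double bond and two methyl groups. In this class one molecule passes through the saddle point; its barriers here are measured from the minimum at the reactant end of the path, at B3LYP-D3(BJ)/def2-SVP, gas phase, on that level's own geometries and harmonic frequencies. No vibration is ever at rest; what all of them keep at absolute zero is the zero-point energy, and its change enters the barrier. A correction of -1.5 kcal/mol leads from this step's barrier of 26.6 kcal/mol in electronic energy to 25.1 kcal/mol with zero-point energy. Over 114 counted steps of the class: a median correction of -1.7 kcal/mol, -2.2 kcal/mol to -1.3 kcal/mol for four in five; this step's correction lies inside that range. With 1.7 kcal/mol taken off, the electronic barrier met the barrier with zero-point energy within 0.5 kcal/mol in at least four of five counted steps; the same serves for a further step of the class. 26.6 kcal/mol less 1.7 kcal/mol leaves 24.9 kcal/mol; computed: 25.1 kcal/mol; the gap, 0.2 kcal/mol, lies inside the margin.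

How often such an estimate holds was counted on some computed cases of the class; for further cases it may hold less often.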